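How far does the barrier of this ring closure depend on the calculation, and what should I allow for on a next one?

Start with the groups at the reacting atoms, which you can read off the reaction as drawn: `FC(F)(F)c1ccc(/[CH:2]=[CH:8]/[CH:1]=[CH:3]\[CH:4]=[CH2:9])cc1>>FC(F)(F)c1ccc([C@@H:2]2[CH2:9][CH:4]=[CH:3][CH:1]=[CH:8]2)cc1`. The step drawn here, read from left to right, is a 6 pi electrocyclic ring closure.

Let's walk along the open chain of six carbons in the reactant. At one end stands C2, which carries one hydrogen and a benzene ring. That ring bears a trifluoromethyl group para to the chain. At the other end stands C9, a methylene end with two hydrogens and no substituent. The four carbons between them, C8, C1, C3 and C4, each carry one hydrogen.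

The chain alternates: the double bonds C8-C2, C3-C1 and C9-C4 have the single bonds C1-C8 and C4-C3 between them. The central double bond, C3-C1, is drawn cis, with C8 and C4 on the same side of it. The double bond C8-C2 is drawn trans, with the aryl ring and C1 on opposite sides.

Now for the changes. The two chain ends join, and a new bond C9-C2 forms. C8-C2, C3-C1 and C9-C4 each drop to a single bond. C1-C8 and C4-C3 each rise to a double bond. No bond breaks and no hydrogen moves.

The product holds a new six-membered carbon ring with two double bonds in it. C2 is now a stereocentre bearing the hydrogen, the aryl ring and its ring neighbours C9 and C8, while C9 is a ring methylene. Electronic energies in the gas phase, barriers from the reactant at its lowest located minimum; both levels on geometries from B3LYP-D3(BJ)/def2-SVP. From M06-2X/def2-TZVP to ωB97M-V/def2-TZVP this step's barrier goes from 29.9 kcal/mol to 29.2 kcal/mol: by -0.7 kcal/mol. For that change the class's median is -0.4 kcal/mol over 171 steps computed alike; eight of ten lie between -1.0 kcal/mol and +0.2 kcal/mol; this step lies inside that span. Between M06-2X/def2-TZVP and ωB97M-V/def2-TZVP the class's median move is small, -0.4 kcal/mol: on a next step of this class computed alike it is the allowance that counts: 0.6 kcal/mol around the barrier at M06-2X/def2-TZVP with the median added, as in eight of ten or more of these steps. Held against this step: the sum, 29.5 kcal/mol, lies 0.3 kcal/mol from the barrier at ωB97M-V/def2-TZVP, 29.2 kcal/mol: inside the allowance.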